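I look at the substituents to begin with, and here there are two, both on the one carbon-carbon double bond of the ring: `COC(=O)[C:2]1=[C:6](C=O)[CH2:5][N:3]=[N:4][CH2:8]1>>COC(=O)[C:2]([C:6](C=O)=[CH2:5])=[CH2:8].[N:3]#[N:4]`. The methyl ester group sits on C2 and the formyl group on C6, and neither of these two ring carbons carries a hydrogen. Next to them stand two plain methylene carbons: C5 is bonded to C6, the carbon with the formyl group, and C8 is bonded to C2, the carbon with the ester group. The two nitrogens carry no substituent at all. N3 is bonded to C5, N4 is bonded to C8, and a double bond joins N3 and N4. The reactant `COC(=O)[C:2]1=[C:6](C=O)[CH2:5][N:3]=[N:4][CH2:8]1` is a six-membered ring of four carbons and two nitrogens, and going round it one meets C2, C6, C5, N3, N4 and C8, then C2 again. The two sides of the ring differ as drawn: the formyl group stands beside C5 and the ester group stands beside C8, and the two carbon-nitrogen bonds that are about to go are therefore different bonds.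

The step drawn here, read from left to right, is a retro-Diels-Alder loss of dinitrogen from a 3,6-dihydropyridazine to a diene.

Now the account of the bonds. Two bonds break, C5-N3 and C8-N4, and these are the only links between the nitrogens and the carbon skeleton. No pair of atoms that was unbonded becomes bonded here: every other change is a change of order between atoms already joined. C5-C6 rises to a double bond. C2-C8 rises to a double bond. C2-C6 drops to a single bond. N4-N3 ends up as the triple bond of dinitrogen, `N#N`, which leaves as a molecule of its own. The four carbons C5, C6, C2 and C8 stay linked in that order and make up the diene `[CH2:5]=[C:6](C=O)[C:2](=[CH2:8])C(=O)OC`, with C5 and C8 as its methylene ends and C6 and C2 as its two inner carbons. The formyl group remains on C6 and the ester group remains on C2, and no bond inside either group appears in the list of changes. C5 and C8 each keep their two hydrogens.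

Counted from the minimum at the reactant end of the path, the energies are electronic, at B3LYP-D3(BJ)/def2-SVP in the gas phase; how far a bond has come is measured by the share made of its change in Wiberg bond order from end to end of the path.

9.1 kcal/mol up to the saddle point, -35.8 kcal/mol from end to end of the path.

The saddle point has C5-N3 at 1.73 Å (bond order 0.65) and C8-N4 at 1.92 Å (bond order 0.52).

At the saddle point the two breaking bonds have come 38% of their way on the mean; its class, 274 steps computed alike, has a median of 38%, with eight of ten from 35% to 41%: this step lies inside that span.

Of these steps the half with a reaction energy of -31.5 kcal/mol or under has its saddle points at a median of 38%, the other half at 39%: within a point of each other: in this class the two halves do not part; this step is of the more downhill half.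

From class to class: of the 87 classes computed alike, the third whose median reaction energies are the most downhill (-107.9 kcal/mol to -31.5 kcal/mol) has its classes' saddle points at a median of 27%, the middle third 39%, the third at the uphill end (-9.5 kcal/mol to +39.7 kcal/mol) 51%; this step's class, at -31.5 kcal/mol, is of the first third; for related steps textbooks know this direction, the more downhill the earlier the saddle point, as the Hammond postulate.

Eight of ten or more of the steps of this step's class keep within 3 points of its median; allow for as much on a next step of the class. This step's reaction energy is better taken from ωB97M-V/def2-TZVP, which on the same geometries gives -41.3 kcal/mol. At ωB97M-V/def2-TZVP the median reaction energy for this step's class would be about -36 kcal/mol in place of -31.5 kcal/mol.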